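`N#CC/[CH:1]=[CH:6]/[CH2:7][O:4][CH:3]=[CH2:8]>>N#CC[C@H:1]([CH2:8][CH:3]=[O:4])[CH:6]=[CH2:7]`

`c1ccc(/[CH:1]=[CH:6]/[CH2:7][O:4][CH:3]=[CH2:8])nc1>>c1ccc([C@H:1]([CH2:8][CH:3]=[O:4])[CH:6]=[CH2:7])nc1`

One class holds both reactions shown: taken from left to right as drawn, either one is a Claisen-type [3,3]-sigmatropic rearrangement of an allyl vinyl or allyl aryl ether, sulfide or amine.

The single change between the two structures is the group on C1: a cyanomethyl group in the cyanomethyl member, a 2-pyridyl group in the 2-pyridyl member. The left-hand side of each reaction is an open-chain ether in which O4 joins the vinyl carbon C3 to the allylic carbon C7; C7 is bonded to the alkene carbon C6, and C6 is double-bonded to C1. The right-hand side of each reaction is an aldehyde that also carries a terminal alkene: C3 is the aldehyde carbon, C8 the methylene carbon next to it, and C6 and C7 are the alkene carbons. On the right-hand side C8-C1 is a new bond and O4-C7 is lost; C3-O4 and C7-C6 rise to double bonds, while C8-C3 and C6-C1 drop to single bonds. On both sides the group stands directly on C1, an atom whose bonds change. In the cyanomethyl member a methylene carbon is attached to C1, and the cyano group stands on that methylene, one atom off C1. In the 2-pyridyl member a ring carbon is attached to C1, and the ring nitrogen is bonded to that ring carbon.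

Neither the kind of energy nor the medium changes: each number is an electronic reaction energy in the gas phase; lower means further towards the negative; at 1.0 kcal/mol or less apart, two reaction energies are too close to call; right-hand side less left-hand side, taken between the reactant and the product, each at its lowest located minimum: that is either member's reaction energy; the four numbers rest on the structures optimised at B3LYP-D3(BJ)/def2-SVP.

The cyanomethyl member's reaction energy at B3LYP-D3(BJ)/def2-SVP amounts to -17.5 kcal/mol, the 2-pyridyl member's to -10.2 kcal/mol; the cyanomethyl member's reaction energy is the lower of the two, by 7.3 kcal/mol.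

At ωB97M-V/def2-TZVP the cyanomethyl member shows a reaction energy of -18.1 kcal/mol, the 2-pyridyl member one of -12.5 kcal/mol; the difference comes to 5.6 kcal/mol, and the lower value belongs to the cyanomethyl member.

The difference, the 2-pyridyl member's reaction energy less the cyanomethyl member's, is what a formal exchange would cost or give: the 2-pyridyl member's reaction forwards together with the cyanomethyl member's backwards.

Putting ωB97M-V/def2-TZVP in place of B3LYP-D3(BJ)/def2-SVP shifts the cyanomethyl member's reaction energy by -0.6 kcal/mol and the 2-pyridyl member's by -2.3 kcal/mol; with its sign, the difference is +7.3 kcal/mol before and +5.6 kcal/mol after the change, 1.7 kcal/mol apart.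

The count for this class covers 1,459 pairs built from 1,490 reactions: 0.7 kcal/mol is the median size of a difference's change, 1.1 kcal/mol that of a reaction energy's shift; in eight pairs out of ten the change is 1.5 kcal/mol or less; a lower member is named at B3LYP-D3(BJ)/def2-SVP in 1,071 pairs; at ωB97M-V/def2-TZVP that member stays lower in 929, gives way in 1, and the call is too close in 141; this pair is part of that count.

If a further pair from the class is to be judged, the difference at B3LYP-D3(BJ)/def2-SVP serves as the estimate at ωB97M-V/def2-TZVP, to within 1.5 kcal/mol eight times out of ten; the ranking is kept in 929 of 1,071 ranked pairs; one reaction energy alone shifts by 1.1 kcal/mol in the median, more than the 0.7 kcal/mol of a difference but short of double; the 1.5 kcal/mol reflects how the differences scatter, not how accurate either level is.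

In this pair the difference changes by 1.7 kcal/mol, outside the rule's 1.5 kcal/mol; the cyanomethyl member stays the lower member, at B3LYP-D3(BJ)/def2-SVP and at ωB97M-V/def2-TZVP.

How often such an estimate holds was counted on some computed cases of the class; for further cases it may hold less often.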